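`[CH2:9]=[S+:8][O-:4].C[C:2](C)=[CH:1]c1ccncc1>>C[C:2]1(C)[O:4][S:8][CH2:9][C@@H:1]1c1ccncc1`

`[CH2:9]=[S+:8][O-:4].C[C:2](C)=[CH:1]C=O>>C[C:2]1(C)[O:4][S:8][CH2:9][C@@H:1]1C=O`

Each of the two reactions drawn here, read from left to right, is a 1,3-dipolar cycloaddition of a sulfine (a thiocarbonyl oxide) to an alkene.

The 4-pyridyl member and the formyl member start from the same sulfine: a methylene carbon, C9, double-bonded to a positively charged sulfur, S8, which also carries a negatively charged oxygen, O4. Their alkenes share the same core, with two methyl groups on C2, and on C1 a single hydrogen and one further group. In both reactions two bonds form: C9-C1 forms between the methylene end of the sulfine and C1, and O4-C2 forms between the oxygen and the carbon with the two methyl groups. No bond breaks as drawn. C1-C2 drops to a single bond, and C9-S8 drops to a single bond. The one group changed is the one on C1, an atom that gains a bond, the new one to C9. In the 4-pyridyl member this group is a pyridine ring, attached at the carbon across the ring from the nitrogen. In the formyl member it is an aldehyde group, attached through its carbonyl carbon. Each product is a ring of five atoms, running C1, C2, O4, S8, C9, with no formal charges. C2 keeps its two methyl groups, and C1 keeps its hydrogen and the changed group as a stereocentre.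

Both kinds of energy rest on the geometries computed at B3LYP-D3(BJ)/def2-SVP, and the harmonic frequencies are computed there too; which barrier is the lower is said only for gaps over 1.0 kcal/mol; the numbers compared are barriers at B3LYP-D3(BJ)/def2-SVP in the gas phase; the zero of both barriers is the separated molecules; for the free energies every molecule counts as an ideal gas at 1 atm and 298.15 K; the free energy, unlike the electronic energy, counts that two separate molecules give up free motion to reach one saddle point.

The 4-pyridyl member comes to a barrier of 7.3 kcal/mol in electronic energy, the formyl member to one of 6.4 kcal/mol; with 0.9 kcal/mol between the two, the barriers are too close to call.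

In free energy the barrier is 21.8 kcal/mol for the 4-pyridyl member and 20.5 kcal/mol for the formyl member, a gap of 1.3 kcal/mol with the formyl member as the lower.

The change from electronic energy to free energy moves the 4-pyridyl member's barrier by +14.5 kcal/mol and the formyl member's by +14.1 kcal/mol; the gap between the two, counted as the formyl member's barrier less the 4-pyridyl member's, changes from -0.9 kcal/mol to -1.3 kcal/mol, by 0.4 kcal/mol.

For the 436 pairs counted in this class, which 356 reactions make up, a barrier's move has a median size of 14.8 kcal/mol, a gap's move one of 0.4 kcal/mol, and eight of ten gaps move by no more than 0.8 kcal/mol; where the gap is called in electronic energy, in 297 pairs, the order holds in free energy in 245, turns in none and is too close to call in 52; the count takes in this pair too.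

Where a further pair of the class comes in, what the gap is in electronic energy serves as the estimate in free energy, and eight of ten stay within 0.8 kcal/mol of that; a barrier by itself moves by 14.8 kcal/mol in the median, at least twice as far as a gap (0.4 kcal/mol); what is counted is what the change of the kind of energy does to a pair's gap, not the error of the harmonic treatment.

The gap of this pair moves by 0.4 kcal/mol, which lies within the 0.8 kcal/mol that covers eight cases of ten; too close to call in electronic energy, the pair's order is called in free energy: the formyl member has the lower barrier.

How often such an estimate holds was counted on some computed cases of the class; for further cases it may hold less often.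

Oxidised sulfur needs a larger basis than def2-SVP. On the same geometries the more reliable ωB97M-V/def2-TZVP gives electronic barriers of 18.0 kcal/mol for the 4-pyridyl member and 16.4 kcal/mol for the formyl member.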